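`CC(C)/[CH:7]=[S+:3]/[O-:6].FC(F)(F)[C:8]#[CH:5]`

What does exchanging the group on C7 do to the ring-forming step between `CC(C)/[CH:7]=[S+:3]/[O-:6]` and `[CH:5]#[C:8]C(F)(F)F`?

The single change is that group: the isopropyl member carries an isopropyl group on C7, and the dimethoxymethyl member, `COC(/C=[S+]/[O-])OC`, carries a dimethoxymethyl group there. The partner, the alkyne with its trifluoromethyl group on C8, stays the same in both. The labelled step of the isopropyl member reads `CC(C)/[CH:7]=[S+:3]/[O-:6].FC(F)(F)[C:8]#[CH:5]>>CC(C)[C@H:7]1[S:3][O:6][CH:5]=[C:8]1C(F)(F)F`. Two bonds form, C7-C8 and O6-C5. As drawn, C7-S3 drops to a single bond, and C8-C5 goes from a triple to a double bond. The reacting atoms C7, S3, O6, C5 and C8 make up a ring of five atoms. The varied group therefore sits directly on an atom that gains a bond, and O6 is joined to that atom through S3.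

Three questions are open. How high is the barrier in each member? What happens to the new bond at C7? What happens to the new bond at the other end of the ring?

Energies come first: energies are given in electronic energy at ωB97M-V/def2-TZVP//B3LYP-D3(BJ)/def2-SVP in the gas phase, unless something else is named, and a barrier is counted from the separated molecules. In the calculation, from the isopropyl member to the dimethoxymethyl member the barrier in electronic energy above the separated molecules at ωB97M-V/def2-TZVP//B3LYP-D3(BJ)/def2-SVP in the gas phase goes up by 1.2 kcal/mol, from 16.2 kcal/mol to 17.4 kcal/mol.

Now the two transition states, with one convention for the bonds: the bond orders are of Wiberg's kind, in the IAO basis, at B3LYP-D3(BJ)/def2-SVP. The bond to ask about at the start is C7-C8, at the changed atom. The optimised structures have C7-C8 at 2.35 Å and O6-C5 at 2.03 Å at the transition state of the isopropyl member and C7-C8 at 2.34 Å and O6-C5 at 2.07 Å at the transition state of the dimethoxymethyl member. Set side by side, the two members are about the same in the C7-C8 distance, the mean share of their change in bond order that the two forming bonds have made and the synchronicity, all at the transition state.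

The remaining new bond is O6-C5, between the oxygen of one molecule and the terminal carbon of the alkyne. What separates the members there? O6-C5 at the transition state of the dimethoxymethyl member, 2.07 Å, is longer than that bond at the transition state of the isopropyl member, 2.03 Å.

Which of the two new bonds has come further within each structure? At the transition state of the isopropyl member, O6-C5 and C7-C8 are about equally far along, and at the transition state of the dimethoxymethyl member, O6-C5 and C7-C8 are about equally far along. Where on the path does the saddle point lie? The transition state is early in both members.

The step ends in a drawn five-membered ring, `CC(C)[C@H]1SOC=C1C(F)(F)F` for the isopropyl member and `COC(OC)[C@H]1SOC=C1C(F)(F)F` for the dimethoxymethyl member. What energy does each product side reach? The reaction energy in electronic energy between the separate, relaxed molecules of the two sides at ωB97M-V/def2-TZVP//B3LYP-D3(BJ)/def2-SVP in the gas phase for the dimethoxymethyl member, -62.9 kcal/mol, is lower than that for the isopropyl member, -61.2 kcal/mol.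

Finally, on the two barriers once more, the barrier in electronic energy above the separated molecules at B3LYP-D3(BJ)/def2-SVP in the gas phase for the isopropyl member, 5.0 kcal/mol, and that for the dimethoxymethyl member, 5.1 kcal/mol, are about the same.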